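`C/[N+:2]([CH2-:7])=[CH:3]/[C:8](C)=O.C[C:6]#[C:4]C(F)F`

What does it do to this ring closure when the group on C4 is a difluoromethyl group in one reaction and a cyanomethyl group in the other?

Let us begin with what stays the same in both reactions. One partner is `C/[N+:2]([CH2-:7])=[CH:3]/[C:8](C)=O`, with N2 bonded to C3 and to the methylene end C7. The other partner is an alkyne with a methyl group on C6. Two bonds form, C3-C4 and C7-C6. The product holds a five-membered ring.

Just the group on C4 differs. The difluoromethyl member runs as `C/[N+:2]([CH2-:7])=[CH:3]/[C:8](C)=O.C[C:6]#[C:4]C(F)F>>C[N:2]1[CH2:7][C:6](C)=[C:4](C(F)F)[C@@H:3]1[C:8](C)=O`, and the cyanomethyl member runs as `C/[N+:2]([CH2-:7])=[CH:3]/[C:8](C)=O.C[C:6]#[C:4]CC#N>>C[N:2]1[CH2:7][C:6](C)=[C:4](CC#N)[C@@H:3]1[C:8](C)=O`. C4 gains a bond: the change sits directly on a reacting atom.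

How high is the barrier in each member? What happens at C3-C4, the new bond on that very atom, and at C7-C6, the new bond on its neighbour? What happens to the charge on C4?

Unless something else is named, an energy here is an electronic energy at ωB97M-V/def2-TZVP on geometries from B3LYP-D3(BJ)/def2-SVP in the gas phase and a barrier is counted from the complex of the two partners. For this pair, from the cyanomethyl member to the difluoromethyl member the barrier in electronic energy above the complex of the two partners at ωB97M-V/def2-TZVP//B3LYP-D3(BJ)/def2-SVP in the gas phase goes down by 2.3 kcal/mol, from 14.6 kcal/mol to 12.3 kcal/mol.

Now to the transition state of each member. The charges are IAO charges and the bond orders are of Wiberg's kind, in the IAO basis, at B3LYP-D3(BJ)/def2-SVP. In the calculation, the transition state is early in both members.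

The group sits on C4. The bond to ask about next is C3-C4. Here the calculation finds that the two members are about the same in the C3-C4 distance, the charge on C3 and the charge on C7, all at the transition state.

The other new bond is C7-C6, and there C7-C6 at the transition state of the cyanomethyl member, 2.27 Å, is shorter than that bond at the transition state of the difluoromethyl member, 2.32 Å. Within each member the two distances stand side by side: C7-C6 at the transition state of the cyanomethyl member, 2.27 Å, is shorter than C3-C4, 2.51 Å, and C7-C6 at the transition state of the difluoromethyl member, 2.32 Å, is shorter than C3-C4, 2.51 Å.

What of the atom that bears the group? The charge on C4 at the transition state of the cyanomethyl member, -0.09 e, is more positive than that at the transition state of the difluoromethyl member, -0.14 e. For its neighbour on the alkyne, the calculation has C6 with a charge of -0.05 e at the transition state of the cyanomethyl member and C6 with a charge of -0.03 e at the transition state of the difluoromethyl member.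

Where does the step end? The reaction energy in electronic energy between the minima at the two ends of the path at ωB97M-V/def2-TZVP//B3LYP-D3(BJ)/def2-SVP in the gas phase for the cyanomethyl member, -63.2 kcal/mol, and that for the difluoromethyl member, -63.5 kcal/mol, are about the same.

One more pair of barriers remains. The calculation also has a 13.8 kcal/mol barrier in electronic energy above the complex of the two partners at B3LYP-D3(BJ)/def2-SVP in the gas phase for the cyanomethyl member. Beside it stands an 11.4 kcal/mol barrier in electronic energy above the complex of the two partners at B3LYP-D3(BJ)/def2-SVP in the gas phase for the difluoromethyl member.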